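`C[Si](C)(C)O[C:6]1=[CH:7][CH:4]=[CH:1][C@@H:5]1[SiH3:3]>>C[Si](C)(C)O[C:6]1([SiH3:3])[CH:7]=[CH:4][CH:1]=[CH:5]1`

`CO[C:6]1=[CH:7][CH:4]=[CH:1][C@@H:5]1[SiH3:3]>>CO[C:6]1([SiH3:3])[CH:7]=[CH:4][CH:1]=[CH:5]1`

The pair shown is made of two reactions of a single class: from left to right as drawn, a [1,5]-sigmatropic shift of a silyl group around a cyclopentadiene ring each time.

Both the trimethylsiloxy member and the methoxy member are built on one five-membered carbon ring, with the atoms C5, C6, C7, C4 and C1 in sequence, and each carries a silyl group, with its silicon atom Si3, on that ring on both sides of the reaction. On the left-hand side of each reaction, Si3 is bonded to C5, and the ring holds its two double bonds at C6-C7 and C4-C1. On the right-hand side, Si3 is bonded to C6. Si3-C6 is the new bond, and Si3-C5 is lost. C5-C1 rises to a double bond, as does C7-C4; C6-C7 drops to a single bond, as does C4-C1. All of this is the same in the two members. The one group that is changed is the oxygen-linked substituent on C6: a trimethylsiloxy group in the trimethylsiloxy member, a methoxy group in the methoxy member. On the left-hand side it stands on C6, an atom of the new bond and the ring neighbour of C5, which bears the silicon. On the right-hand side it shares C6 with Si3.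

Two reaction energies within 1.0 kcal/mol of each other are too close to call; otherwise the more negative one is named as the lower; the reaction energies compared are electronic ones, for the gas phase; the structures of reactants and products were optimised once, at B3LYP-D3(BJ)/def2-SVP, and both levels use them; both reaction energies are defined alike: the difference between the reactant and the product, each at its lowest located minimum, with the left-hand side subtracted.

For the reaction energy at B3LYP/def2-SVP the calculation returns 12.1 kcal/mol for the trimethylsiloxy member and 15.9 kcal/mol for the methoxy member, so that the trimethylsiloxy member lies 3.8 kcal/mol lower.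

At B3LYP-D3(BJ)/def2-SVP the reaction energy of the trimethylsiloxy member is 10.4 kcal/mol and that of the methoxy member 14.8 kcal/mol: the trimethylsiloxy member is lower in reaction energy by 4.4 kcal/mol.

Run the methoxy member's reaction forwards and the trimethylsiloxy member's backwards, on paper: the energy of that exchange is the methoxy member's reaction energy less the trimethylsiloxy member's.

Putting B3LYP-D3(BJ)/def2-SVP in place of B3LYP/def2-SVP shifts the trimethylsiloxy member's reaction energy by -1.7 kcal/mol and the methoxy member's by -1.1 kcal/mol; that takes the difference from +3.8 kcal/mol to +4.4 kcal/mol: a change of 0.6 kcal/mol.

For 132 pairs from 107 reactions of the class, the median shift of a reaction energy is 1.1 kcal/mol in size, the median change of a difference 0.5 kcal/mol; eight in ten differences change by 0.9 kcal/mol or less; ranking is possible at B3LYP/def2-SVP for 94 pairs: at B3LYP-D3(BJ)/def2-SVP the ranking comes out the same in 90, opposite in none, too close to call in 4; that count includes this pair.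

In the case of one more pair from this class, the difference at B3LYP-D3(BJ)/def2-SVP can be put equal to the one at B3LYP/def2-SVP, a rule that is off by 0.9 kcal/mol or less eight times out of ten; the ranking is kept in 90 of 94 ranked pairs; single reaction energies are shifted at least twice as much, 1.1 kcal/mol against 0.5 kcal/mol in the median; agreement between the two settings is counted; the accuracy of either level is a separate matter.

This pair: a change of 0.6 kcal/mol in the difference, within the 0.9 kcal/mol that covers eight pairs in ten; at B3LYP/def2-SVP as at B3LYP-D3(BJ)/def2-SVP, the lower reaction energy belongs to the trimethylsiloxy member.

How often such an estimate holds was counted on some computed cases of the class; for further cases it may hold less often.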